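One bond has to be made and one has to be broken in `COC(=O)C[N+:4]([BH-:6](C)C)=[CH2:1]>>COC(=O)C[N:4]([B:6](C)C)[CH3:1]`: H6-C1 forms and B6-H6 breaks. As drawn, from left to right, this step is a hydride shift from boron to carbon in the Lewis adduct of a borane and an imine. The step starts from the Lewis adduct of the borane and the imine, and the B-N bond stays; the saddle point and the path are computed here for that adduct alone, in the gas phase.

Read the left side atom by atom. N4 carries a formal positive charge and has three neighbours: C1 through a double bond, B6, and the methylene carbon of the chain that ends in the methyl ester. B6 carries a formal negative charge and has four neighbours: N4, two methyl groups and H6. C1 is a methylene end with two hydrogens of its own.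

Read the right side the same way. C1 has three hydrogens, one of them the former H6, and stands as a methyl group on N4. B6 has three neighbours, N4 and the two methyl groups, and both formal charges are gone. C1-N4 drops to a single bond. N4 stays bonded to both B6 and C1, so these three atoms form a chain, and H6 goes from one end of that chain to the other. The ester group is drawn alike on both sides.

Unless something else is named, an energy here is an electronic energy at B3LYP-D3(BJ)/def2-SVP in the gas phase and a barrier is counted from the minimum at the reactant end of the path, and the bond orders are of Wiberg's kind, in the IAO basis. The path runs in one stage.

Start with the atom that moves. H6 is bonded to B6 on the left and to C1 on the right, so both distances belong to one question. How far does H6 stand from C1 and from B6 at the opening of the stretch of path that carries the bond changes? In the calculation, 2% into the stretch of the path in which the bonds change, the electronic energy at B3LYP-D3(BJ)/def2-SVP in the gas phase stands at 25.3 kcal/mol above the minimum at the reactant end of the path; H6-C1 is 2.16 Å long (bond order 0.04), B6-H6 is 1.25 Å long (0.87).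

The next place to look is the saddle point. Where on the path does the transition state lie? The transition state lies at 22% of the stretch of the path in which the bonds change.

How high does that saddle point stand above the adduct on the left? The calculation gives a 26.8 kcal/mol barrier at B3LYP-D3(BJ)/def2-SVP in the gas phase, in electronic energy, above the minimum at the reactant end of the path. Beside it stands a 25.8 kcal/mol barrier at ωB97M-V/def2-TZVP//B3LYP-D3(BJ)/def2-SVP in the gas phase, in electronic energy, above the minimum at the reactant end of the path.

The drawn changes in H6-C1 and B6-H6 can also be counted at that saddle point. How far have the bond changes come at the transition state? Judged by how far the bond changes have come at the transition state, 15% on average (under 40% early, over 60% late), the transition state is early; the per cent of the stretch says where it lies on the way, which is another measure.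

Now H6 once more, in the same two bonds. What lengths and bond orders do H6-C1 and B6-H6 have at the next point of the path? 24% into the stretch of the path in which the bonds change, the electronic energy at B3LYP-D3(BJ)/def2-SVP in the gas phase stands at 26.8 kcal/mol above the minimum at the reactant end of the path; H6-C1 is 1.91 Å long (bond order 0.12), B6-H6 is 1.28 Å long (0.75). The point at 24% of that stretch is not the path's end: its energy stands 64.3 kcal/mol above the minimum at the product end of the path. For the whole step, the calculation has a -37.5 kcal/mol reaction energy at B3LYP-D3(BJ)/def2-SVP in the gas phase, in electronic energy, between the minima at the two ends of the path.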